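All three paths start from one molecule, `[N:9]#[C:10][C:8]#[C:5][CH2:1][OH:2]`. It is a short chain with a hydroxyl group on the methylene carbon C1, a carbon-carbon triple bond in the middle and a cyano group at the other end. Each path is one reaction step from this same structure. They part over what moves along the chain: an oxygen, a cyano group turning round, or a hydrogen.

Which bonds change on each path? Path 2 is `N#C[C:8]#[C:5][CH2:1][OH:2]>>N#C[C:8](=[C:5]=[CH2:1])[OH:2]`. The oxygen O2 passes from C1 to C8, across a transition state where the reacting atoms form a ring of four atoms. O2-C8 forms and O2-C1 breaks. C1-C5 rises to a double bond and C5-C8 drops to a double bond. The product is `C=C=C(O)C#N`, with the hydroxyl group now on the carbon that bears the cyano group.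

Path 1 leaves the hydroxyl end of the chain as drawn and works on the cyano group alone: `OCC#[C:8][C:10]#[N:9]>>OCC#[C:8][N+:9]#[C-:10]`. C8-N9 forms and C8-C10 breaks, and the reacting atoms form a ring of three atoms at the transition state. The product is `[C-:10]#[N+:9][C:8]#CCO`, an isocyanide. As drawn, N9 carries a formal plus charge and C10 a formal minus charge.

Path 3 moves a hydrogen from one end of the chain to the other: `O[CH2:1][C:5]#[C:8][C:10]#[N:9]>>O[CH:1]=[C:5]=[C:8]=[C:10]=[NH:9]`. N9-H1 forms and C1-H1 breaks, and the reacting atoms form a ring of six atoms at the transition state. Along the chain, C1-C5 and C8-C10 each rise to a double bond, while C5-C8 and C10-N9 each drop to a double bond. The product is `N=C=C=C=CO`, a run of cumulated double bonds with the hydrogen on nitrogen.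

That sets out the fork, and the open questions can now be put. The bond orders are of Wiberg's kind, in the IAO basis, at B3LYP-D3(BJ)/def2-SVP. How far has each pair of forming and breaking bonds come at its transition state? How high does each transition state stand above the shared start? And what goes with that height?

Take the pairs in turn. On path 2, where the oxygen bridges C1 and C8, O2-C8 has made 59% of its change in bond order at the transition state of path 2, and O2-C1 has made 37% of its change in bond order. In the ring of three atoms on path 1, C8-N9 has made 36% of its change in bond order at the transition state of path 1, and C8-C10 has made 26% of its change in bond order. For the hydrogen in transit on path 3, N9-H1 has made 52% of its change in bond order at the transition state of path 3, and C1-H1 has made 68% of its change in bond order.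

How high are these three transition states? What follows is electronic energy at ωB97M-V/def2-TZVP on geometries from B3LYP-D3(BJ)/def2-SVP in the gas phase wherever nothing else is named, with each barrier counted from the minimum at the reactant end of the path. In rising order of the barrier in electronic energy above the minimum at the reactant end of the path at ωB97M-V/def2-TZVP//B3LYP-D3(BJ)/def2-SVP in the gas phase: path 1, 62.6 kcal/mol; path 2, 68.4 kcal/mol; path 3, 91.8 kcal/mol. Setting paths 1 and 2 side by side, the barrier in electronic energy above the minimum at the reactant end of the path at ωB97M-V/def2-TZVP//B3LYP-D3(BJ)/def2-SVP in the gas phase of path 2 lies 5.8 kcal/mol above that of path 1. On that gap, path 1 is favoured over path 2, of the paths computed. For the hydrogen shift, the barrier in electronic energy above the minimum at the reactant end of the path at ωB97M-V/def2-TZVP//B3LYP-D3(BJ)/def2-SVP in the gas phase of path 3 lies 29.2 kcal/mol above that of path 1. Beside these stand a barrier on path 1 of 66.7 kcal/mol in electronic energy above the minimum at the reactant end of the path at B3LYP-D3(BJ)/def2-SVP in the gas phase, a barrier on path 2 of 70.5 kcal/mol in electronic energy above the minimum at the reactant end of the path at B3LYP-D3(BJ)/def2-SVP in the gas phase and a barrier on path 3 of 88.0 kcal/mol in electronic energy above the minimum at the reactant end of the path at B3LYP-D3(BJ)/def2-SVP in the gas phase.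

Where do the three paths end, counted from the shared start? In rising order of the reaction energy in electronic energy between the minima at the two ends of the path at ωB97M-V/def2-TZVP//B3LYP-D3(BJ)/def2-SVP in the gas phase: path 2, -1.5 kcal/mol; path 1, 25.1 kcal/mol; path 3, 27.0 kcal/mol.

Where along its path does each transition state stand? Here the transition state of path 1 is early, the transition state of path 2 is central, and the transition state of path 3 is late.

How evenly do the two bonds of each pair move? In rising order of the synchronicity at the transition state: path 2, 0.77; path 1, 0.83, and path 3, 0.87, about the same.

How far have the pairs come on average? In rising order of the mean share of their change in bond order that the forming and breaking bonds have made at the transition state: path 1, 31%; path 2, 48%; path 3, 60%.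

Does this share of change go along with the barrier here?

Among the three paths, the mean share of their change in bond order that the two forming and breaking bonds have made at the transition state rises with the barrier in electronic energy above the minimum at the reactant end of the path at ωB97M-V/def2-TZVP//B3LYP-D3(BJ)/def2-SVP in the gas phase.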